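`c1cc(/[N:2]=[CH:7]/[C:8]2=[C:9]([CH3:4])CCCC2)co1`

H4-N2 has to be made and H4-C4 has to be broken in `c1cc(/[N:2]=[CH:7]/[C:8]2=[C:9]([CH3:4])CCCC2)co1>>c1cc([NH:2]/[CH:7]=[C:8]2/CCCC[C:9]2=[CH2:4])co1`. The step drawn here, read from left to right, is a [1,5] sigmatropic shift of hydrogen from a methyl group, cis to the imine carbon and facing the lone pair of nitrogen, to the nitrogen of a 1-azadiene, giving a dienamine. The reactant `[CH3:4][C:9]1=[C:8](/[CH:7]=[N:2]/c2ccoc2)CCCC1` is an imine. N2 carries a furan ring, attached through a ring carbon that has no bond to the ring oxygen, and is double-bonded to C7. C7 bears one hydrogen and is joined to C8, a member of a six-membered carbon ring. That ring holds a double bond between C8 and C9, and C9 carries the methyl carbon C4, with H4 as one of its three hydrogens. The chain N2, C7, C8, C9, C4 links the atom that receives H4 to the atom that gives it up. In the product `[CH2:4]=[C:9]1CCCC/[C:8]1=[CH:7]/[NH:2]c1ccoc1`, N2 bears the former H4, the furan ring and C7, and C7-N2 drops to a single bond. C8-C7 rises to a double bond, and C9-C8 drops to a single bond. C4-C9 rises to a double bond, with C4 now a methylene end. The six-membered ring carries these two new double bonds outside the ring, on neighbouring carbons. The geometries come from B3LYP-D3(BJ)/def2-SVP; the barriers, electronic energies in the gas phase, count from the reactant at its lowest located minimum. At B3LYP-D3(BJ)/def2-SVP this step's barrier is 27.7 kcal/mol, at ωB97M-V/def2-TZVP 31.3 kcal/mol: a move by +3.6 kcal/mol. Eight of ten of the 193 steps of its class computed alike show a move between +3.4 kcal/mol and +4.7 kcal/mol, with a median of +4.1 kcal/mol: this step lies inside that span. The barrier at ωB97M-V/def2-TZVP of a next step computed alike is estimated by its barrier at B3LYP-D3(BJ)/def2-SVP with the class's median added, give or take 0.7 kcal/mol: eight of ten or more of the steps counted came within the allowance. Before anything is added, this step's two barriers stand 3.6 kcal/mol apart; once the median is added the distance is 0.5 kcal/mol (the sum: 31.8 kcal/mol): within the allowance. The 193 steps counted include this step.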